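The bonds at stake in `Fc1cccc([C:2]2=[C:3](C(F)(F)F)[C@@H:4]3CC[C@H:8]2[C:1]3=[O:9])c1>>[O+:9]#[C-:1].Fc1cccc([C:2]2=[CH:8]CC[CH:4]=[C:3]2C(F)(F)F)c1` are C8-C1 and C4-C1: both break, and C1 departs with O9 as carbon monoxide. In the ring that remains, C8-C2 rises to a double bond, C3-C4 rises to a double bond, and C2-C3 drops to a single bond; in the departing fragment, C1-O9 rises to a triple bond. That drawing carries a 3-fluorophenyl group on C2. The second reaction differs in that group alone: `FC(F)(F)[C:3]1=[C:2](C2CC2)[C@@H:8]2CC[C@H:4]1[C:1]2=[O:9]` has a cyclopropyl group there, and the trifluoromethyl group stays on C3 in both. The varied group sits on C2, next to C8, which loses its bond to C1; C4, the other atom that loses a bond, is reached from C2 through C3.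

What has to be known? Does a group on C2 touch the barrier at all, and in which direction? Does C8-C1, the bond nearest the change, stand apart from C4-C1 at the transition state? Where does each step end?

The barrier comes first, and an energy needs its terms. The setting, unless another is named: electronic energy, ωB97M-V/def2-TZVP//B3LYP-D3(BJ)/def2-SVP, the gas phase, with a barrier measured from the reactant at its lowest located minimum. In the calculation, going from the 3-fluorophenyl member to the cyclopropyl member raises the barrier in electronic energy above the reactant at its lowest located minimum at ωB97M-V/def2-TZVP//B3LYP-D3(BJ)/def2-SVP in the gas phase by 1.9 kcal/mol, from 37.8 kcal/mol to 39.7 kcal/mol.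

Before any two bonds are compared, the yardstick has to be named. Charges are IAO charges and bond orders are Wiberg bond orders in the IAO basis, at B3LYP-D3(BJ)/def2-SVP. Does C8-C1 run ahead of C4-C1, or the reverse? C4-C1 and C8-C1 are about equally far along at the transition state of the 3-fluorophenyl member, and at the transition state of the cyclopropyl member, C4-C1 and C8-C1 are about equally far along. Where on the path does each saddle point stand? The transition state is central in both members. What of the progress, the charges and the evenness of the two breaking bonds? The two members are about the same in the mean share of their change in bond order that the two breaking bonds have made, the charge on C8, the charge on C4, the charge on C1 and the synchronicity, all at the transition state.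

Now the two ends of the step. The reaction energy in electronic energy between the separate, relaxed molecules of the two sides at ωB97M-V/def2-TZVP//B3LYP-D3(BJ)/def2-SVP in the gas phase for the 3-fluorophenyl member, 8.1 kcal/mol, is lower than that for the cyclopropyl member, 9.4 kcal/mol.

A sceptic still wants the barriers from the method that produced the geometries. The barrier in electronic energy above the reactant at its lowest located minimum at B3LYP-D3(BJ)/def2-SVP in the gas phase for the 3-fluorophenyl member, 35.4 kcal/mol, is lower than that for the cyclopropyl member, 36.7 kcal/mol.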